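Look at `N#CC[N:2]=[N+:3]=[N-:7].C[C:8](C)=[CH:1]C1CC1>>C[C:8]1(C)[N:7]=[N:3][N:2](CC#N)[C@H:1]1C1CC1` and name the bonds you have to make: N2-C1 forms and N7-C8 forms. What has to give way? C1-C8 drops to a single bond, N2-N3 drops to a single bond, and no bond breaks outright. The step drawn here, read from left to right, is a 1,3-dipolar cycloaddition of an azide to an alkene.

Now read the two partners. N2 carries the methylene group with the cyano group on it, and N7 is the bare end of the azide chain. On the alkene, C1 carries the cyclopropyl ring and one hydrogen, and C8 carries two methyl groups. Which atom meets which? N2 meets C1 and N7 meets C8, and at the saddle point the reacting atoms form a ring of five atoms.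

You find that saddle point, and the minima on both sides, optimised at B3LYP-D3(BJ)/def2-SVP; every other level here is a single point on those geometries. So here are your open questions. How much does the barrier of this one saddle point differ from level to level? How high is it at each level? And what is the reaction energy at each?

Energies are given in electronic energy at B3LYP-D3(BJ)/def2-SVP in the gas phase and a barrier is counted from the separated molecules, unless something else is named.

Begin with the pair of levels that share one basis set. In the calculation, with B3LYP-D3(BJ)/def2-SVP as the reference, B3LYP/6-31G(d)//B3LYP-D3(BJ)/def2-SVP gives a barrier, counted from the separated molecules, that is 8.7 kcal/mol higher, in electronic energy in the gas phase. And the second of that pair? For this one, with B3LYP-D3(BJ)/def2-SVP as the reference, B3LYP-D3(BJ)/6-31G(d)//B3LYP-D3(BJ)/def2-SVP gives a barrier, counted from the separated molecules, that is 1.2 kcal/mol lower, in electronic energy in the gas phase. Now leave that pair for the three remaining levels, taken one at a time. For the next in line, with B3LYP-D3(BJ)/def2-SVP as the reference, M06-2X/def2-TZVP//B3LYP-D3(BJ)/def2-SVP gives a barrier, counted from the separated molecules, that is 9.4 kcal/mol higher, in electronic energy in the gas phase. The one after it brings its own shift: with B3LYP-D3(BJ)/def2-SVP as the reference, ωB97M-V/def2-TZVP//B3LYP-D3(BJ)/def2-SVP gives a barrier, counted from the separated molecules, that is 6.5 kcal/mol higher, in electronic energy in the gas phase. And for the last of them, with B3LYP-D3(BJ)/def2-SVP as the reference, ωB97X-D/6-311+G(d,p)//B3LYP-D3(BJ)/def2-SVP gives a barrier, counted from the separated molecules, that is 5.0 kcal/mol higher, in electronic energy in the gas phase.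

How high is the barrier itself, then? Keep the same order of levels in your head as you read: with the saddle point and the minima on both sides kept as optimised at B3LYP-D3(BJ)/def2-SVP, the barrier in electronic energy above the separated molecules in the gas phase comes to 11.1 kcal/mol at B3LYP-D3(BJ)/def2-SVP, 19.8 kcal/mol at B3LYP/6-31G(d), 9.9 kcal/mol at B3LYP-D3(BJ)/6-31G(d), 20.5 kcal/mol at M06-2X/def2-TZVP, 17.6 kcal/mol at ωB97M-V/def2-TZVP and 16.1 kcal/mol at ωB97X-D/6-311+G(d,p).

Now turn to the whole step, from the two reactants to the cyclic product. The calculation places it at a -33.8 kcal/mol reaction energy between the separate, relaxed molecules of the two sides, in electronic energy at B3LYP-D3(BJ)/def2-SVP in the gas phase. For the pair that shares one basis set, you have a -25.3 kcal/mol reaction energy between the separate, relaxed molecules of the two sides, in electronic energy at B3LYP/6-31G(d)//B3LYP-D3(BJ)/def2-SVP in the gas phase. Its partner shows a -35.2 kcal/mol reaction energy between the separate, relaxed molecules of the two sides, in electronic energy at B3LYP-D3(BJ)/6-31G(d)//B3LYP-D3(BJ)/def2-SVP in the gas phase. Of the remaining three, the next entry is a -34.3 kcal/mol reaction energy between the separate, relaxed molecules of the two sides, in electronic energy at M06-2X/def2-TZVP//B3LYP-D3(BJ)/def2-SVP in the gas phase. After that you read a -38.1 kcal/mol reaction energy between the separate, relaxed molecules of the two sides, in electronic energy at ωB97M-V/def2-TZVP//B3LYP-D3(BJ)/def2-SVP in the gas phase. The final entry for the step is a -39.3 kcal/mol reaction energy between the separate, relaxed molecules of the two sides, in electronic energy at ωB97X-D/6-311+G(d,p)//B3LYP-D3(BJ)/def2-SVP in the gas phase.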